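`C/[CH:3]=[CH:8]/C.C[NH:2][CH:4]=O`

Four atoms, C3, C8, N2 and C4, make up the ring of the reacting atoms at the saddle point of this step: `C/[CH:3]=[CH:8]/C.C[NH:2][CH:4]=O>>C[C@H:3]([CH:4]=O)[C@H:8](C)[NH:2]C`. The bonds that change in this step: a carbon-carbon bond forms, a carbon-nitrogen bond forms, a carbon-nitrogen bond breaks and a carbon-carbon double bond becomes a single bond; the members of its class, steps that start from two molecules, drawn from a public data set and recomputed here, share this pattern. In the steps of one class the same bonds change and the same ones share an atom; the members have at most 10 non-hydrogen atoms.

The alkene is an open chain of four carbons with the double bond C3-C8 at its centre. C3 and C8 each bear one hydrogen and one methyl group, and the two methyl groups stand trans across the double bond as drawn. Its partner is a formamide: C4 bears one hydrogen and a double-bonded oxygen and is joined to N2, which bears one hydrogen and one methyl group.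

In this step N2-C4 breaks, C4-C3 forms as a new bond, N2-C8 forms as a new bond, and C3-C8 drops to a single bond. The product is an open-chain amino aldehyde. C3 now bears the aldehyde group, a methyl group, a hydrogen and C8, while C8 bears the methylamino group, a methyl group, a hydrogen and C3. Both carbons are stereocentres as drawn.

In this class two molecules meet at the saddle point; its barriers here are measured from the separated molecules, at B3LYP-D3(BJ)/def2-SVP, gas phase, on that level's own geometries and harmonic frequencies. The energy that vibrations keep at absolute zero, the zero-point energy, differs between starting point and saddle point: that difference is added to the electronic barrier. This step's barrier is 54.3 kcal/mol in electronic energy and 55.1 kcal/mol with zero-point energy: a correction of +0.8 kcal/mol. 210 steps of the class are counted: their median correction is +1.1 kcal/mol, and four of five run from +0.3 kcal/mol to +1.9 kcal/mol; this step's correction lies inside that range. For a further step of the class: its electronic barrier plus 1.1 kcal/mol, margin 0.8 kcal/mol: enough in at least four of five counted steps. On this step the rule predicts 55.4 kcal/mol, the calculation finds 55.1 kcal/mol, 0.3 kcal/mol away, inside the margin.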